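Start with what is drawn, before any calculation. `C[C:7](C)=[S+:9][O-:3]` has C7 carrying two methyl groups and a double bond to S9, and S9 carries O3, with a positive formal charge on S9 and a negative one on O3. `FC(F)C[C:8]#[CH:5]` has a terminal triple bond: C5 carries a hydrogen, and C8 carries a methylene group that leads on to a difluoromethyl carbon. The ends of the first molecule that can take up new bonds are C7 and O3. The two ends of the triple bond differ, and that difference opens a fork.

One path joins C7 to C5 and O3 to C8, and it goes by the name substituted carbon at oxygen: `C[C:7](C)=[S+:9][O-:3].FC(F)C[C:8]#[CH:5]>>C[C:7]1(C)[S:9][O:3][C:8](CC(F)F)=[CH:5]1`. The other joins C7 to C8 and O3 to C5, and it goes by the name substituted carbon at carbon: `C[C:7](C)=[S+:9][O-:3].FC(F)C[C:8]#[CH:5]>>C[C:7]1(C)[S:9][O:3][CH:5]=[C:8]1CC(F)F`. Each path forms two bonds. In both, C7-S9 drops to a single bond and C5-C8 drops to a double bond. Each product has a ring of five atoms, and the two products differ in where the side chain stands on that ring.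

The drawings leave several things open. What does each transition state look like? How high is each barrier? Which path does the calculation favour? And what separates the two transition states?

Take the path that joins C7 to C5. Its optimised transition state has 2.12 Å for C7-C5 and 2.27 Å for O3-C8 at the transition state of the substituted carbon at oxygen path. A distance alone leaves open how much of a bond exists at that point, and a second measure is needed. Here, by bond order is meant the Wiberg bond order in the IAO basis, at B3LYP-D3(BJ)/def2-SVP. On that measure, C7-C5 has covered 38% of the way to its product bond order at the transition state of the substituted carbon at oxygen path, and O3-C8 has covered 24% of the way to its product bond order.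

The rival path has to answer the same two questions. Its transition state shows 2.31 Å for C7-C8 and 2.05 Å for O3-C5 at the transition state of the substituted carbon at carbon path. In bond order, C7-C8 has covered 31% of the way to its product bond order, and O3-C5 has covered 31% of the way to its product bond order.

Geometry gives no height, and heights need a stated convention. For everything below, the level is ωB97M-V/def2-TZVP//B3LYP-D3(BJ)/def2-SVP in the gas phase, the energies are given in electronic energy and a barrier is counted from the separated molecules, unless something else is named. How high are the two barriers? In the calculation, from the substituted carbon at oxygen path to the substituted carbon at carbon path the barrier in electronic energy above the separated molecules at ωB97M-V/def2-TZVP//B3LYP-D3(BJ)/def2-SVP in the gas phase goes up by 3.6 kcal/mol, from 21.3 kcal/mol to 24.9 kcal/mol. Which path comes out in front? The substituted carbon at oxygen path is favoured over the substituted carbon at carbon path, of the paths computed.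

What can be said about the two transition states side by side? Do the two new bonds of the second path keep pace with each other? At the transition state of the substituted carbon at carbon path, C7-C8 and O3-C5 are about equally far along. And where do the saddle points stand on the way from the reactants to the products? The transition state is early in both paths.

The products are different molecules, and a sceptic wants their energies as well. The reaction energy in electronic energy between the separate, relaxed molecules of the two sides at ωB97M-V/def2-TZVP//B3LYP-D3(BJ)/def2-SVP in the gas phase on the substituted carbon at carbon path, -46.5 kcal/mol, is higher than that on the substituted carbon at oxygen path, -50.1 kcal/mol.

One check remains, with the method that produced the geometries. The barrier in electronic energy above the separated molecules at B3LYP-D3(BJ)/def2-SVP in the gas phase on the substituted carbon at carbon path, 15.0 kcal/mol, is higher than that on the substituted carbon at oxygen path, 10.8 kcal/mol.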